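In the reaction `[H]/N=[C:8](\[N:1]=[CH:5]/[CH3:9])[CH2:2]C>>C[CH3:2].N=[C:8]=[N:1][CH:5]=[CH2:9]`, C8 carries three groups: an ethyl group attached through its methylene carbon C2, an imine nitrogen bearing one hydrogen, and N1. N1 is double-bonded to C5, and C5 carries the methyl carbon C9, which holds H9. The imine nitrogen stays double-bonded to C8 on both sides of the arrow, and the methyl end of the ethyl group keeps its bond to C2. Reading across the arrow, C2-H9 forms, while C9-H9 and C2-C8 break, so the ethyl group leaves as ethane, `CC`. In the same step, C9-C5 rises to a double bond, C5-N1 drops to a single bond and C8-N1 rises to a double bond, which leaves `C=CN=C=N`.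

At the saddle point the reacting atoms form a ring of six atoms: C2, H9, C9, C5, N1 and C8. This saddle point and the minima on both sides were optimised at B3LYP-D3(BJ)/def2-SVP in the gas phase, and B3LYP/def2-SVP and M06-2X/def2-TZVP are single points on those structures. How high is the barrier at each of these levels? How far apart do they lie, and what does the dispersion term contribute? What follows is electronic energy at B3LYP-D3(BJ)/def2-SVP in the gas phase wherever nothing else is named, with each barrier counted from the minimum at the reactant end of the path.

Taken by name, B3LYP/def2-SVP stands next to the level of the geometry, with the same basis set and the dispersion term left out; at B3LYP-D3(BJ)/def2-SVP, in electronic energy, the D3(BJ) dispersion term lowers the barrier, counted from the minimum at the reactant end of the path, by 1.2 kcal/mol. Another functional and another basis set enter at once with the third level. Set against B3LYP-D3(BJ)/def2-SVP, M06-2X/def2-TZVP//B3LYP-D3(BJ)/def2-SVP raises the barrier, counted from the minimum at the reactant end of the path, by 3.7 kcal/mol, both in electronic energy in the gas phase. Now for the barriers themselves. Keeping the structures of the saddle point and of the minima on both sides as B3LYP-D3(BJ)/def2-SVP gave them, the barrier in electronic energy above the minimum at the reactant end of the path in the gas phase is 75.7 kcal/mol at B3LYP-D3(BJ)/def2-SVP, 76.9 kcal/mol at B3LYP/def2-SVP and 79.4 kcal/mol at M06-2X/def2-TZVP.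

The other end of the path holds the two products, and the energy between the two ends remains open. For this step the calculation gives a reaction energy of 19.0 kcal/mol in electronic energy between the minima at the two ends of the path at B3LYP-D3(BJ)/def2-SVP in the gas phase. Next stands a reaction energy of 17.5 kcal/mol in electronic energy between the minima at the two ends of the path at B3LYP/def2-SVP//B3LYP-D3(BJ)/def2-SVP in the gas phase. Third comes a reaction energy of 20.3 kcal/mol in electronic energy between the minima at the two ends of the path at M06-2X/def2-TZVP//B3LYP-D3(BJ)/def2-SVP in the gas phase.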